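`FC(F)[C:5]#[N+:1][S-:7].CN(C)[C:8]#[N:3]`

A difluoromethyl group on C5, a dimethylamino group on C8, and no group at all on S7 or N3: that is what the reacting atoms carry in `FC(F)[C:5]#[N+:1][S-:7].CN(C)[C:8]#[N:3]>>CN(C)[c:8]1[s:7][n:1][c:5](C(F)F)[n:3]1`. The step drawn here, read from left to right, is a 1,3-dipolar cycloaddition of a nitrile sulfide to a nitrile.

Left side, two molecules. The nitrile sulfide `FC(F)[C:5]#[N+:1][S-:7]` has a three-atom unit, C5, N1 and S7: C5 is triple-bonded to N1, N1 carries a formal plus charge, and S7, bound to N1 alone, carries a formal minus charge. The nitrile `CN(C)[C:8]#[N:3]` has a triple bond between C8 and N3, and N3 has no other neighbour. The right side is one molecule, `CN(C)[c:8]1[s:7][n:1][c:5](C(F)F)[n:3]1`, a neutral five-membered ring with the atoms S7, N1, C5, N3 and C8 in that order, closed by the link from C8 back to S7. Two bonds are new: C5-N3 joins the carbon end of the nitrile sulfide to the nitrogen of the nitrile, and S7-C8 joins the sulfur end to the nitrile carbon. No drawn bond breaks. C5-N1 and N3-C8, triple on the left, stand as ring bonds on the right.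

The geometries come from B3LYP-D3(BJ)/def2-SVP and stay the same at both levels; a reaction energy is the difference between the separate, relaxed molecules of the two sides; the energies are electronic, in the gas phase. From M06-2X/def2-TZVP to ωB97M-V/def2-TZVP this step's reaction energy goes from -68.8 kcal/mol to -74.0 kcal/mol; the shift is -5.2 kcal/mol. In this class, with 61 steps counted, the median shift is -5.0 kcal/mol and eight of ten fall between -5.6 kcal/mol and -4.2 kcal/mol; among those counted, this step lies inside that span. Given a further step of the class, take 5.0 kcal/mol off the value at M06-2X/def2-TZVP, and the result estimates its reaction energy at ωB97M-V/def2-TZVP, with a margin of 0.8 kcal/mol, that span's farthest reach from its median; such a margin covers the move from one level to the other and says nothing of the error left at the second. This step by the rule: -68.8 kcal/mol less 5.0 kcal/mol comes to -73.8 kcal/mol, against -74.0 kcal/mol at ωB97M-V/def2-TZVP, 0.2 kcal/mol away, inside the margin.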